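How high is the barrier of this step, and how far does that number differ from one level of theory to the next?

Let us begin with the ring of atoms in which the bonds change, and read it off the reaction as drawn: `COC(=O)C[N+:8](=[CH2:6])[O-:2].Clc1cccc([C:4]#[N:9])c1>>COC(=O)C[N:8]1[CH2:6][N:9]=[C:4](c2cccc(Cl)c2)[O:2]1`. On the left, C6 is the methylene end of the nitrone. It is double-bonded to N8, which bears the formal positive charge and also carries O2, with the formal negative charge. A methylene group links N8 to the ester group. In the other molecule, C4 and N9 are the two atoms of the cyano group, joined by a triple bond, and C4 stands on a benzene ring that carries chlorine. Two bonds form, C6-N9 and O2-C4. C6-N8 drops to a single bond, and N9-C4 drops to a double bond. At the saddle point the reacting atoms form a ring of five atoms: C6, N8, O2, C4 and N9.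

The step drawn here, read from left to right, is a 1,3-dipolar cycloaddition of a nitrone to a cyano group.

The saddle point and the minima on both sides were optimised at B3LYP-D3(BJ)/def2-SVP, and every other level here is a single point on those geometries. That leaves three questions open. How high does the saddle point stand above the two separate molecules? Where does the product side lie? And how far do these two numbers differ at each other level?

Unless something else is named, an energy here is an electronic energy at B3LYP-D3(BJ)/def2-SVP in the gas phase and a barrier is counted from the separated molecules. For this step the calculation finds a barrier that comes to 4.7 kcal/mol in electronic energy above the separated molecules at B3LYP-D3(BJ)/def2-SVP in the gas phase. The two sides of the reaction are separated by a -33.4 kcal/mol reaction energy in electronic energy between the separate, relaxed molecules of the two sides at B3LYP-D3(BJ)/def2-SVP in the gas phase.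

Now take the dispersion term away, which leaves B3LYP/def2-SVP with the same basis set. What becomes of the step? The saddle point now stands at a barrier that comes to 14.2 kcal/mol in electronic energy above the separated molecules at B3LYP/def2-SVP//B3LYP-D3(BJ)/def2-SVP in the gas phase. Between the two sides lies a -24.6 kcal/mol reaction energy in electronic energy between the separate, relaxed molecules of the two sides at B3LYP/def2-SVP//B3LYP-D3(BJ)/def2-SVP in the gas phase. At B3LYP-D3(BJ)/def2-SVP, in electronic energy, the D3(BJ) dispersion term lowers the barrier, counted from the separated molecules, by 9.5 kcal/mol.

Keep the basis set and change the name of the method: what does ωB97X-D/def2-SVP give on the same structures? Here the step has a barrier that comes to 7.2 kcal/mol in electronic energy above the separated molecules at ωB97X-D/def2-SVP//B3LYP-D3(BJ)/def2-SVP in the gas phase. Its two sides are separated by a -38.4 kcal/mol reaction energy in electronic energy between the separate, relaxed molecules of the two sides at ωB97X-D/def2-SVP//B3LYP-D3(BJ)/def2-SVP in the gas phase. Measured against the geometry's own level, going from B3LYP-D3(BJ)/def2-SVP to ωB97X-D/def2-SVP//B3LYP-D3(BJ)/def2-SVP, in electronic energy in the gas phase, raises the barrier, counted from the separated molecules, by 2.5 kcal/mol.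

What does the last level give, with both method and basis set changed? On these structures the step has a barrier that comes to 9.4 kcal/mol in electronic energy above the separated molecules at ωB97M-V/def2-TZVP//B3LYP-D3(BJ)/def2-SVP in the gas phase. The two sides now stand apart by a -33.3 kcal/mol reaction energy in electronic energy between the separate, relaxed molecules of the two sides at ωB97M-V/def2-TZVP//B3LYP-D3(BJ)/def2-SVP in the gas phase. Finally, going from B3LYP-D3(BJ)/def2-SVP to ωB97M-V/def2-TZVP//B3LYP-D3(BJ)/def2-SVP, in electronic energy in the gas phase, raises the barrier, counted from the separated molecules, by 4.7 kcal/mol.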